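`NC(N)=C(N)[C:5](N)=[O:4].[H][H]`

Bonds to keep straight for this step: C5-Ha forms, O4-Hb forms, Hb-Ha breaks. The C5-O4 bond, drawn double in the amide, drops to a single bond in the product.

The reaction as drawn is `NC(N)=C(N)[C:5](N)=[O:4].[H][H]>>NC(N)=C(N)[CH:5](N)[OH:4]`. The carbonyl compound `N[C:5](=[O:4])C(N)=C(N)N` carries an amino group on C5, and C5 is also joined to an alkene carbon that bears its own amino group; the far alkene carbon holds two amino groups. The other reactant is dihydrogen, `[H][H]`. One hydrogen atom, Ha, ends up on carbon C5, and the other, Hb, ends up on oxygen O4, giving `NC(N)=C(N)[CH:5](N)[OH:4]`, where C5 has four single bonds. The alkene and all four amino groups are drawn the same on both sides of the arrow.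

At the saddle point the reacting atoms C5, O4, Hb and Ha form a ring of four atoms. The saddle point and the minima on both sides were optimised at B3LYP-D3(BJ)/def2-SVP, gas phase; every other level in these notes is a single point on those geometries.

Questions to myself. How high is the barrier for adding dihydrogen across this carbonyl group? By how much does the number differ once the level is changed? What is the share of the dispersion term?

Convention for the energies: what follows is electronic energy at B3LYP-D3(BJ)/def2-SVP in the gas phase wherever nothing else is named, with each barrier counted from the separated molecules.

Shifts come ahead of absolute values. Starting with the dispersion term, at B3LYP-D3(BJ)/def2-SVP, in electronic energy, the D3(BJ) dispersion term lowers the barrier, counted from the separated molecules, by 2.4 kcal/mol. Next level in my order: in electronic energy in the gas phase, the change from B3LYP-D3(BJ)/def2-SVP to M06-2X/def2-TZVP//B3LYP-D3(BJ)/def2-SVP raises the barrier, counted from the separated molecules, by 5.2 kcal/mol. For the remaining level, in electronic energy in the gas phase, the change from B3LYP-D3(BJ)/def2-SVP to ωB97M-V/def2-TZVP//B3LYP-D3(BJ)/def2-SVP raises the barrier, counted from the separated molecules, by 3.1 kcal/mol.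

Now the barriers themselves. The geometry's own level has a barrier of 62.2 kcal/mol in electronic energy above the separated molecules at B3LYP-D3(BJ)/def2-SVP in the gas phase. With the dispersion term left out, the calculation finds a barrier of 64.6 kcal/mol in electronic energy above the separated molecules at B3LYP/def2-SVP//B3LYP-D3(BJ)/def2-SVP in the gas phase. The next single point comes out as a barrier of 67.4 kcal/mol in electronic energy above the separated molecules at M06-2X/def2-TZVP//B3LYP-D3(BJ)/def2-SVP in the gas phase. The remaining single point yields a barrier of 65.3 kcal/mol in electronic energy above the separated molecules at ωB97M-V/def2-TZVP//B3LYP-D3(BJ)/def2-SVP in the gas phase.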